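Two bonds are at stake in `Cl[C:6][CH2:7]C1CC1>>Cl/[CH:6]=[CH:7]/C1CC1`: H7-C6 has to form and H7-C7 has to break. Reading the drawing the way I read any scheme, I start at the left. C6 carries the chlorine and is joined to C7, and it holds no hydrogen. C7 carries H7, one further hydrogen and the three-membered carbon ring. On the right, the former H7 sits on C6, and C7-C6 rises to a double bond. The ring and the chlorine stay where they were drawn, so everything that happens is confined to those two carbons and the one hydrogen passing between them.

As drawn, from left to right, this step is a 1,2-shift of hydrogen in a singlet carbene.

The saddle point and the minima on both sides were optimised at B3LYP-D3(BJ)/def2-SVP in gas phase, and every other level here is a single point on those geometries. That leaves plain questions for anyone who picks a barrier out of a paper. How much energy does it take to carry H7 over to C6? How far does that figure differ when the same structures are scored at other levels? And what separates the two ends of the step?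

One note on bookkeeping: energies are given in electronic energy at B3LYP-D3(BJ)/def2-SVP in the gas phase and a barrier is counted from the reactant at its lowest located minimum, unless something else is named.

I want the differences ahead of the barriers themselves, one level at a time. For the first of the two other levels, with B3LYP-D3(BJ)/def2-SVP as the reference, M06-2X/6-311+G(d,p)//B3LYP-D3(BJ)/def2-SVP gives a barrier, counted from the reactant at its lowest located minimum, that is 2.3 kcal/mol lower, in electronic energy in the gas phase. For the second, with B3LYP-D3(BJ)/def2-SVP as the reference, ωB97X-D/def2-TZVP//B3LYP-D3(BJ)/def2-SVP moves the barrier, counted from the reactant at its lowest located minimum, by no more than 0.8 kcal/mol, in electronic energy in the gas phase: the two values count as about the same.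

Now the barriers, in that same order. Carrying H7 across from C7 to C6 costs an 8.3 kcal/mol barrier in electronic energy above the reactant at its lowest located minimum at B3LYP-D3(BJ)/def2-SVP in the gas phase. The next figure for that passage is a 6.0 kcal/mol barrier in electronic energy above the reactant at its lowest located minimum at M06-2X/6-311+G(d,p)//B3LYP-D3(BJ)/def2-SVP in the gas phase. The third entry is a 7.5 kcal/mol barrier in electronic energy above the reactant at its lowest located minimum at ωB97X-D/def2-TZVP//B3LYP-D3(BJ)/def2-SVP in the gas phase.

That leaves the two ends of the step, taken in the same sequence. The calculation places the pair at a -61.0 kcal/mol reaction energy in electronic energy between the reactant and the product, each at its lowest located minimum at B3LYP-D3(BJ)/def2-SVP in the gas phase. Beside that entry stands a -60.7 kcal/mol reaction energy in electronic energy between the reactant and the product, each at its lowest located minimum at M06-2X/6-311+G(d,p)//B3LYP-D3(BJ)/def2-SVP in the gas phase. The remaining entry for the pair is a -59.8 kcal/mol reaction energy in electronic energy between the reactant and the product, each at its lowest located minimum at ωB97X-D/def2-TZVP//B3LYP-D3(BJ)/def2-SVP in the gas phase.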